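Cyclobutyl member: `[N-:8]=[N+:4]=[O:1].C/[CH:6]=[CH:2]\C1CCC1>>C[C@@H:6]1[N:8]=[N:4][O:1][C@@H:2]1C1CCC1`
Cyanomethyl member: `[N-:8]=[N+:4]=[O:1].C/[CH:6]=[CH:2]\CC#N>>C[C@@H:6]1[N:8]=[N:4][O:1][C@@H:2]1CC#N`

One class holds both reactions shown: taken from left to right as drawn, either one is a 1,3-dipolar cycloaddition of nitrous oxide to an alkene.

Same in both: the left-hand side holds nitrous oxide, a chain N8, N4, O1 with a formal negative charge on N8 and a formal positive charge on N4, plus an alkene whose double bond joins C6 and C2, with a methyl group on C6. The right-hand side is one neutral molecule with a five-membered ring running O1, N4, N8, C6, C2. Bonds to track, told once for both members: O1-C2 forms and N8-C6 forms, and these two close the ring. C2-C6 drops to a single bond, and O1-N4 drops to a single bond. The formal charges are gone on the right.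

The one thing swapped is the group on C2. In the cyclobutyl member it is a four-carbon ring joined to C2 through one of its carbons. In the cyanomethyl member it is a methylene carbon on C2 that carries the cyano group. On the left, this group sits on an alkene carbon; on the right, on the ring carbon bonded to O1 and C6. Either way, it stands directly on an atom whose bonds change.

Lower means more negative or less positive, and a lower member is named only where the two differ by more than 1.0 kcal/mol; neither the kind of energy nor the level changes: each number is an electronic reaction energy at B3LYP-D3(BJ)/def2-SVP; the same structures, those optimised in the gas phase, are used in both media; a reaction energy is, for both members, the difference between the separate, relaxed molecules of the two sides, left-hand side subtracted from right-hand side.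

In the gas phase, -9.2 kcal/mol is computed as the reaction energy of the cyclobutyl member, -8.9 kcal/mol as that of the cyanomethyl member; with a difference of 0.3 kcal/mol no lower member is named.

The cyclobutyl member has a reaction energy of -12.2 kcal/mol in a conductor-like polarizable continuum model of acetonitrile, the cyanomethyl member one of -10.6 kcal/mol; the cyclobutyl member's reaction energy is the lower of the two, by 1.6 kcal/mol.

The cyanomethyl member's reaction energy less the cyclobutyl member's equals the energy of an exchange on paper, in which the cyanomethyl member's reaction runs forwards and the cyclobutyl member's backwards.

The step from the gas phase to the conductor-like model of acetonitrile changes the reaction energy of the cyclobutyl member by -3.0 kcal/mol and that of the cyanomethyl member by -1.7 kcal/mol; with its sign, the difference is +0.3 kcal/mol before and +1.6 kcal/mol after the change, 1.3 kcal/mol apart.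

The count for this class covers 242 pairs built from 211 reactions: a pair's difference changes by a median of 0.6 kcal/mol, against 1.8 kcal/mol for a reaction energy alone, both as sizes; in eight pairs out of ten the change is 1.3 kcal/mol or less; of 177 pairs with a lower member in the gas phase, that member is still the lower in the conductor-like model of acetonitrile in 161, the other one in 1, and the call is too close in 15; this pair was itself counted for the class.

For a pair of the class that was not counted, the difference in the gas phase serves as the estimate in the conductor-like model of acetonitrile, to within 1.3 kcal/mol eight times out of ten; the ranking is kept in 161 of 177 ranked pairs; for a single reaction energy the median shift is 1.8 kcal/mol: at least twice a difference's 0.6 kcal/mol; agreement between the two settings is counted; the accuracy of the continuum model is a separate matter.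

Carried over unchanged, this pair's difference would be off by 1.3 kcal/mol, within the 1.3 kcal/mol allowed; and a ranking is possible in the conductor-like model of acetonitrile (the cyclobutyl member lower) but not in the gas phase.

How often such an estimate holds was counted on some computed cases of the class; for further cases it may hold less often.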